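Start with what you can read off the drawing, `C[S:2][O:5][CH2:1][C:4]#[C:6]c1ccc([N+](=O)[O-])cc1>>C[S@:2](=[O:5])[C:6](c1ccc([N+](=O)[O-])cc1)=[C:4]=[CH2:1]`: on the left, a methyl group sits on S2, S2 is joined to O5, and O5 is joined to the methylene carbon C1, which stands next to C4, one end of a carbon-carbon triple bond. What sits at the other end of that triple bond? C6 carries a benzene ring, and that ring bears a nitro group para to C6. The step drawn here, read from left to right, is a [2,3]-sigmatropic rearrangement of a propargylic sulfenate to an allenyl sulfoxide. Which bonds must change? C6-S2 forms and C1-O5 breaks: the sulfur gains a bond to the aryl-bearing end of the alkyne, and the oxygen loses its bond to the methylene carbon. At the saddle point the reacting atoms S2, O5, C1, C4 and C6 form a ring of five atoms. And what is new in the product? O5-S2 rises to a double bond, and S2 now bears the methyl group, O5 and C6; you will see that this sulfur is drawn as a stereocentre with a defined configuration. C4-C1 rises to a double bond, and C6-C4, drawn triple on the left, is drawn double on the right. C4 is now the middle carbon of an allene, with C1 as its methylene end and C6 as the end that bears S2 and the aryl ring. Gas phase, electronic energies, barriers from the reactant at its lowest located minimum; the geometries come from B3LYP-D3(BJ)/def2-SVP. From B3LYP-D3(BJ)/def2-SVP to B3LYP-D3(BJ)/def2-TZVP this step's barrier goes from 21.0 kcal/mol to 15.5 kcal/mol: by -5.5 kcal/mol. In its class the 138 steps computed alike have a median move of -5.2 kcal/mol; eight of ten are found in the span from -6.1 kcal/mol to -4.3 kcal/mol: this step lies inside that span. For a next step of this class computed alike, add the class's median to its barrier at B3LYP-D3(BJ)/def2-SVP and allow 0.9 kcal/mol either way for the barrier at B3LYP-D3(BJ)/def2-TZVP: eight of ten or more of the counted steps lay inside. Before anything is added, this step's two barriers stand 5.5 kcal/mol apart; after the median is added the sum, 15.8 kcal/mol, stands 0.3 kcal/mol away, within the allowance. The 138 steps counted include this step.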